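I start with what is drawn. The ketene `O=[C:6]=[CH:8]F` has two reacting carbons. C6 sits in the middle, double-bonded to its own oxygen and to C8. C8 carries one fluorine and one hydrogen. The aldehyde `CCC[CH:3]=[O:2]` brings C3, which carries the propyl group and one hydrogen, and O2, the carbonyl oxygen on C3. Now I write out the change: `O=[C:6]=[CH:8]F.CCC[CH:3]=[O:2]>>CCC[C@H:3]1[C@H:8](F)[C:6](=O)[O:2]1`. I count two new bonds. C8-C3 forms. C6-O2 forms. C8-C6 drops to a single bond, and C3-O2 drops to a single bond. The product is a four-membered lactone. The oxygen on C6 stays a carbonyl oxygen, outside the ring.

Where is the fork, then? Both paths start from the same two molecules and make the same two bonds. What differs is the arrangement at C3 and C8. One path goes by the name trans lactone and ends at `CCC[C@@H:3]1[O:2][C:6](=O)[C@H:8]1F`. The other goes by the name cis lactone and ends at `CCC[C@H:3]1[O:2][C:6](=O)[C@H:8]1F`. The ring carries the propyl group on C3 and the fluorine on C8, so those two are what trans and cis relate. The drawing gives me no height for either path, and I commit to nothing on that from it.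

A forecaster looked at these same structures with no numbers at hand. The forecaster pictured the two partners meeting roughly perpendicular. The forecaster reasoned that the ketene's carbonyl oxygen and the aldehyde's alkyl chain would prefer to stay apart. The forecaster argued that this would push the fluorine toward the side of the propyl chain. The forecaster judged that a tiny fluorine would pay almost no penalty next to that chain. The forecaster also expected a mild electrostatic attraction between the carbon-fluorine bond and the alkyl side. The forecaster expected that the cis lactone path would have the lower barrier.

What follows is electronic energy at ωB97M-V/def2-TZVP on geometries from B3LYP-D3(BJ)/def2-SVP in the gas phase wherever nothing else is named, with each barrier counted from the separated molecules. Now the two barriers: the blind forecast that the cis lactone path would have the lower barrier does not hold: the barrier in electronic energy above the separated molecules at ωB97M-V/def2-TZVP//B3LYP-D3(BJ)/def2-SVP in the gas phase on the trans lactone path, 12.0 kcal/mol, and that on the cis lactone path, 12.2 kcal/mol, are about the same.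

With the heights on the table, I go to the geometries, one path at a time. I take the trans lactone path now. Its optimised structure has 2.48 Å for C8-C3 and 1.75 Å for C6-O2 at the transition state of the trans lactone path. Lengths give me distances, and I also want a measure of bonding. By bond order is meant the Wiberg bond order in the IAO basis, at B3LYP-D3(BJ)/def2-SVP. On that measure, C8-C3 stands at 23% of its change in bond order at the transition state of the trans lactone path, and C6-O2 stands at 40% of its change in bond order.

Now the cis lactone path, at its own transition state. The calculation has 2.37 Å for C8-C3 and 1.85 Å for C6-O2 at the transition state of the cis lactone path. There, C8-C3 stands at 24% of its change in bond order, and C6-O2 stands at 34% of its change in bond order.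

Where do these structures stand on the way from the two molecules to the lactone? The transition state is early in both paths.

I set the two paths side by side and commit. The barrier in electronic energy above the separated molecules at ωB97M-V/def2-TZVP//B3LYP-D3(BJ)/def2-SVP in the gas phase of the cis lactone path and that of the trans lactone path lie 0.2 kcal/mol apart, which counts as about the same. The trans lactone path and the cis lactone path lie too close to name a winner.

Next I compare the structures, one bond at a time. I take C8-C3. C8-C3 at the transition state of the cis lactone path, 2.37 Å, is shorter than that bond at the transition state of the trans lactone path, 2.48 Å. Its bond order is the other reading: the share of its change in bond order that C8-C3 has made at the transition state of the trans lactone path, 23%, and that at the transition state of the cis lactone path, 24%, are about the same.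

Then C6-O2. C6-O2 at the transition state of the cis lactone path, 1.85 Å, is longer than that bond at the transition state of the trans lactone path, 1.75 Å. Its bond order gets the same question: the share of its change in bond order that C6-O2 has made at the transition state of the cis lactone path, 34%, is smaller than that at the transition state of the trans lactone path, 40%.

What about the two lactones themselves? The reaction energy in electronic energy between the separate, relaxed molecules of the two sides at ωB97M-V/def2-TZVP//B3LYP-D3(BJ)/def2-SVP in the gas phase on the trans lactone path, -45.2 kcal/mol, and that on the cis lactone path, -45.3 kcal/mol, are about the same.

One look back at the barriers remains. The barrier in electronic energy above the separated molecules at B3LYP-D3(BJ)/def2-SVP in the gas phase on the trans lactone path, 8.3 kcal/mol, and that on the cis lactone path, 8.8 kcal/mol, are about the same.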